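`C[C@@H:3]1[O:1][CH:8]=[C:9]1c1ccncc1`

Which bonds between O1, C3, C8 and C9 have to be made and broken in `C[C@@H:3]1[O:1][CH:8]=[C:9]1c1ccncc1>>C/[CH:3]=[C:9](\c1ccncc1)[CH:8]=[O:1]`?

The step drawn here, read from left to right, is a four-electron ring opening of a 2H-oxete.

What does the reactant hold? Its ring has four members. O1 is bonded to C3 and to C8, C8 is double-bonded to C9, and C9 is bonded to C3, which closes the ring.

What sits on these atoms? C3 is the saturated ring carbon and a stereocentre as drawn, and it bears a methyl group and a hydrogen. C8 bears a hydrogen. C9 bears a pyridine ring, joined through the ring carbon opposite the nitrogen. O1 carries nothing beyond its two ring bonds.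

Which connection is lost? O1-C3 breaks, and the ring opens there. It is the one bond that breaks, and no new pair of atoms becomes bonded.

What happens to the three links that remain? O1-C8 rises to a double bond. C9-C3 rises to a double bond. C8-C9 drops to a single bond. The bonds of the pyridine ring and the bond to the methyl group stay as they are drawn.

What is new in the product, `C/[CH:3]=[C:9](/[CH:8]=[O:1])c1ccncc1`? It is an open-chain aldehyde with a carbon-carbon double bond. C9 now bears a formyl group as well as the pyridine ring. C3 is no longer a stereocentre, and the methyl group on it is drawn on the same side of the new double bond as the pyridine ring.

Both barriers count from the reactant at its lowest located minimum, at B3LYP-D3(BJ)/def2-SVP in the gas phase, with geometries and harmonic frequencies of that level; in this class one molecule passes through the saddle point. Zero-point energy is what a molecule's vibrations keep at absolute zero; a barrier takes in its change from starting point to saddle point. The barrier goes from 23.1 kcal/mol in electronic energy to 21.3 kcal/mol with zero-point energy: by -1.8 kcal/mol. In the 212 reactions counted for this class the median correction is -1.8 kcal/mol, four in five from -2.0 kcal/mol to -1.3 kcal/mol. Taking 1.8 kcal/mol off the electronic barrier of each of these reactions gave the one with zero-point energy to within 0.5 kcal/mol in at least four cases in five: the margin to keep. Here: 21.3 kcal/mol with the median correction, 21.3 kcal/mol by the calculation: 0.0 kcal/mol apart, inside the margin.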